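The bonds to be made and broken are read off the labelled reaction `C[N-:7][N+:3]#[C:4]C(F)(F)F.CC(=O)[C:9]#[CH:2]>>CC(=O)[c:9]1[n:7](C)[n:3][c:4](C(F)(F)F)[cH:2]1`. As drawn, from left to right, this step is a 1,3-dipolar cycloaddition of a nitrile imine to an alkyne.

Two bonds form, C4-C2 and N7-C9, and neither partner has a bond that breaks outright. The nitrile imine `C[N-:7][N+:3]#[C:4]C(F)(F)F` offers a chain of three reacting atoms: N7, N3 and C4. N7 carries the formal negative charge and a methyl group. N3 carries the formal positive charge and bears no substituent. C4 is joined to N3 by a triple bond and bears a trifluoromethyl group. The two ends of this chain, N7 and C4, are the atoms that take up the new bonds. The alkyne `[CH:2]#[C:9]C(C)=O` offers C9 and C2, joined by a triple bond. C9 bears an acetyl group, attached through its carbonyl carbon, while C2 is the terminal carbon and bears one hydrogen. The labels fix the pairing of the ends: C4, with its trifluoromethyl group, meets the terminal C2, and N7, with its methyl group, meets the acetyl-bearing C9. At the saddle point, N7, N3, C4, C2 and C9 form a ring of five atoms. As drawn, C4-N3 drops to a double bond, and C2-C9 drops to a double bond. N3-N7 links the two nitrogens on both sides of the arrow. The product `CC(=O)[c:9]1[cH:2][c:4](C(F)(F)F)[n:3][n:7]1C` is a pyrazole, its five-membered ring closed by the two new bonds; N7 now bears three ring and substituent bonds, with the methyl group retained, and C4 and C9 keep their trifluoromethyl and acetyl groups as ring substituents.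

Counted from the complex of the two partners: electronic energies, gas phase, geometries from B3LYP-D3(BJ)/def2-SVP throughout. From the separated molecules this step's barrier at B3LYP-D3(BJ)/def2-SVP reads -3.6 kcal/mol: the minus sign means that the saddle point lies below them; they first bind to a complex 8.2 kcal/mol below them, and from that complex the barriers here are counted. The depth of the complex is no sharp number here: in a double-zeta basis close partners borrow each other's basis functions, and that lowers both the complex and the transition state by a few kcal/mol against the separated molecules. This step's barrier is 4.6 kcal/mol at B3LYP-D3(BJ)/def2-SVP and 6.2 kcal/mol at B3LYP-D3(BJ)/def2-TZVP: it moves by +1.6 kcal/mol. Its class, 153 steps computed alike, has a median of +0.8 kcal/mol for that change, with eight of ten from 0.0 kcal/mol to +1.3 kcal/mol: this step lies over the upper end of that span. What to allow for on a next step of this class computed alike: 0.8 kcal/mol around the barrier at B3LYP-D3(BJ)/def2-SVP with the class's median added, as in eight of ten or more of these steps. For this step too the sum came within the allowance: 5.4 kcal/mol, 0.8 kcal/mol from its barrier at B3LYP-D3(BJ)/def2-TZVP; the allowance is the longer of the span's two sides, so a step beyond the span's nearer end can still lie within the allowance; taken as it is, the barrier at B3LYP-D3(BJ)/def2-SVP misses that at B3LYP-D3(BJ)/def2-TZVP by 1.6 kcal/mol; this step is one of the 153 steps counted.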